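How high is the barrier of this step, and how far does that number differ from one level of theory to another?

Let us begin with what the drawing shows, before any energy comes in. `c1cc([N+:9]#[C-:1])co1.CS[c:5]1[n:7][n:11][c:3](SC)[n:4][n:6]1>>CS[C@@:5]12[C:1](=[N:9]c3ccoc3)[C@@:3](SC)([N:11]=[N:7]1)[N:4]=[N:6]2` On the left stand two molecules. In the first, C1 is the terminal carbon of an isocyano group, triply bonded to N9, and N9 sits directly on a furan ring. In the second, a six-membered ring runs through C5, N7, N11, C3, N4 and N6, which makes four nitrogens and two carbons. C3 and C5 stand opposite each other in that ring. Each carries a methylthio group, and each has two ring nitrogens as neighbours.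

On the right, C1 is bonded to both C5 and C3, and N9 is joined to C1 by a double bond. Two bonds form, C1-C5 and C1-C3, and one carbon now bridges the old ring. Each of the ring bonds C5-N6, C5-N7, N4-C3 and C3-N11 drops to a single bond, and each of N6-N4 and N11-N7 rises to a double bond.

The step drawn here, read from left to right, is a [4+1] cycloaddition of an isocyanide to a 1,2,4,5-tetrazine.

The drawing cannot tell us the height of the saddle point between the two sides. The saddle point and the minima on both sides were optimised at B3LYP-D3(BJ)/def2-SVP, and every other level here is a single point on those geometries. For what comes now, the level is B3LYP-D3(BJ)/def2-SVP in the gas phase, the energies are given in electronic energy and a barrier is counted from the separated molecules, unless something else is named. What does each of the other levels do to the barrier on those same structures, and what height does each one give?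

Take the other levels in turn. In electronic energy in the gas phase, the change from B3LYP-D3(BJ)/def2-SVP to B3LYP/def2-SVP//B3LYP-D3(BJ)/def2-SVP raises the barrier, counted from the separated molecules, by 7.7 kcal/mol. Next, in electronic energy in the gas phase, the change from B3LYP-D3(BJ)/def2-SVP to M06-2X/def2-TZVP//B3LYP-D3(BJ)/def2-SVP raises the barrier, counted from the separated molecules, by 5.3 kcal/mol. And for the third of them, in electronic energy in the gas phase, the change from B3LYP-D3(BJ)/def2-SVP to PBE0-D3(BJ)/def2-SVP//B3LYP-D3(BJ)/def2-SVP lowers the barrier, counted from the separated molecules, by 5.6 kcal/mol.

Now for the barriers themselves. Level after level on the same structures (the saddle point and the minima on both sides, from B3LYP-D3(BJ)/def2-SVP), the barrier in electronic energy above the separated molecules in the gas phase reads 15.5 kcal/mol at B3LYP-D3(BJ)/def2-SVP, 23.2 kcal/mol at B3LYP/def2-SVP, 20.8 kcal/mol at M06-2X/def2-TZVP and 9.9 kcal/mol at PBE0-D3(BJ)/def2-SVP.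

And the two ends of the step, the separated reactants set against the product? The first two levels give a -0.1 kcal/mol reaction energy between the separate, relaxed molecules of the two sides, in electronic energy at B3LYP-D3(BJ)/def2-SVP in the gas phase and a 9.9 kcal/mol reaction energy between the separate, relaxed molecules of the two sides, in electronic energy at B3LYP/def2-SVP//B3LYP-D3(BJ)/def2-SVP in the gas phase. The remaining two give a 4.2 kcal/mol reaction energy between the separate, relaxed molecules of the two sides, in electronic energy at M06-2X/def2-TZVP//B3LYP-D3(BJ)/def2-SVP in the gas phase and a -9.5 kcal/mol reaction energy between the separate, relaxed molecules of the two sides, in electronic energy at PBE0-D3(BJ)/def2-SVP//B3LYP-D3(BJ)/def2-SVP in the gas phase.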